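`CO[C:8]([O:1][CH2:2][C:7](c1ccccc1)=[CH2:3])=[S:4]>>CO[C:8](=[O:1])[S:4][CH2:3][C:7](c1ccccc1)=[CH2:2]`

`CO[C:8]([O:1][CH2:2][C:7](Oc1ccccc1)=[CH2:3])=[S:4]>>CO[C:8](=[O:1])[S:4][CH2:3][C:7](Oc1ccccc1)=[CH2:2]`

One class holds both reactions shown: taken from left to right as drawn, either one is a [3,3] rearrangement of an O-allylic thiono compound to the S-allylic thiolo compound, drawn as one step.

What stays the same in the phenyl member and the phenoxy member is the working part: a run of six atoms, S4, C8, O1, C2, C7 and C3, with a methoxy group on C8. On the left-hand side, C8 carries S4 through a double bond and O1 through a single bond; O1 is tied to the methylene carbon C2, C2 to C7, and C7 by a double bond to the terminal methylene C3. On the right-hand side, the sulfur holds the three-carbon unit: S4 is bonded to C3, C3 to C7, and C7 is double-bonded to the terminal methylene C2, while C8 carries O1 as a carbonyl oxygen. The right-hand side has a new bond, S4-C3, and O1-C2 is gone. In the drawing, C8-O1 rises to a double bond and S4-C8 drops to a single bond; C2-C7 rises to a double bond and C7-C3 drops to a single bond. The one group changed is the one on C7. The phenyl member has a benzene ring bonded straight to C7 through a ring carbon; the phenoxy member has an oxygen on C7, with that ring on the oxygen. On each side this group sits on C7, an atom whose two chain bonds change and which stands next to C2 and C3.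

Both reaction energies are defined alike: the difference between the reactant and the product, each at its lowest located minimum, with the left-hand side subtracted; reactants and products keep the structures optimised at B3LYP-D3(BJ)/def2-SVP, where their harmonic frequencies are computed as well; reaction energies are ranked with their signs, the more negative being the lower, and not ranked at 1.0 kcal/mol or less apart; the reaction energies compared come from the single level B3LYP-D3(BJ)/def2-SVP, for the gas phase; in the free energies the temperature is 298.15 K and each molecule is an ideal gas at 1 atm. In electronic energy, -15.3 kcal/mol is computed as the reaction energy of the phenyl member, -15.0 kcal/mol as that of the phenoxy member; the two differ by 0.3 kcal/mol: too close to call. For the reaction energy in free energy the calculation returns -15.8 kcal/mol for the phenyl member and -17.5 kcal/mol for the phenoxy member, so that the phenoxy member lies 1.7 kcal/mol lower. On paper, the phenoxy member's reaction forwards and the phenyl member's backwards add up to an exchange, whose energy is the phenoxy member's reaction energy less the phenyl member's. The phenyl member's reaction energy shifts by -0.5 kcal/mol between electronic energy and free energy; the phenoxy member's shifts by -2.5 kcal/mol: the difference goes from +0.3 kcal/mol to -1.7 kcal/mol, a change of 2.0 kcal/mol. The count for this class covers 143 pairs built from 121 reactions: signs aside, the median is 0.8 kcal/mol for a reaction energy's shift and 0.5 kcal/mol for a difference's change, and 1.2 kcal/mol bounds the change in eight pairs out of ten; 64 pairs can be ranked in electronic energy, and in free energy the ranking is unchanged in 47, reversed in 1 and lost, as too close, in 16; this pair was itself counted. On a further pair from this class, the difference in electronic energy serves as the estimate in free energy, to within 1.2 kcal/mol eight times out of ten; the ranking is kept in 47 of 64 ranked pairs; one reaction energy alone shifts by 0.8 kcal/mol in the median, more than the 0.5 kcal/mol of a difference but short of double; the accuracy of the harmonic treatment is not what these counts test. This pair: a change of 2.0 kcal/mol in the difference, outside the 1.2 kcal/mol that covers eight pairs in ten; and a ranking is possible in free energy (the phenoxy member lower) but not in electronic energy.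

How often such an estimate holds was counted on some computed cases of the class; for further cases it may hold less often.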